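`Br[c:6]1[cH:7][cH:8]o[cH:5]1.O=[N+]([O-])[CH:9]=[CH2:4]`

Look at what is drawn before asking about any numbers. Both reactions start from the same furan, `Br[c:6]1[cH:7][cH:8]o[cH:5]1`, with its bromine on C6, next to C5, one of the two ring carbons that take up a new bond. The alkene partner has a bare methylene end, C4, and a C9 that carries the one group that differs: a nitro group in `[CH2:4]=[CH:9][N+](=O)[O-]`, a trifluoroacetyl group in `[CH2:4]=[CH:9]C(=O)C(F)(F)F`. The varied group therefore sits directly on an atom that gains a bond. C8-C4 forms and C5-C9 forms, and the reacting atoms make a ring of six atoms at the transition state, exo in both members. In the product C7-C6 rises to a double bond, while C8-C7, C6-C5 and C4-C9 each drop to a single bond. The ring oxygen ends up as a bridge between C5 and C8, and the bromine stays on C6.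

The forecaster thought that both alkenes would be strongly electron-poor, and that the comparison would come down to how hard each group pulls. The forecaster reasoned that a nitro group would lower the empty orbital of the alkene more than a trifluoromethyl ketone carbonyl would. It concluded that the nitro member would have the lower barrier, and it guessed a definite size for the gap.

The level is ωB97M-V/def2-TZVP//B3LYP-D3(BJ)/def2-SVP in the gas phase and the energies are given in electronic energy, unless something else is named; a barrier is counted from the separated molecules. The blind forecast that the nitro member would have the lower barrier does not hold: the barrier in electronic energy above the separated molecules at ωB97M-V/def2-TZVP//B3LYP-D3(BJ)/def2-SVP in the gas phase for the nitro member, 16.7 kcal/mol, is higher than that for the trifluoroacetyl member, 14.7 kcal/mol. On the size of the gap, the blind forecast of 1.5 kcal/mol for the gap by which the nitro member would lie below the other, both barriers taken in electronic energy above the separated molecules at ωB97M-V/def2-TZVP//B3LYP-D3(BJ)/def2-SVP in the gas phase, came out 3.5 kcal/mol too large. Counted as one change on C9, the barrier in electronic energy above the separated molecules at ωB97M-V/def2-TZVP//B3LYP-D3(BJ)/def2-SVP in the gas phase of the nitro member lies 2.0 kcal/mol above that of the trifluoroacetyl member.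

Next, what the two transition states look like, bond by bond. By bond order is meant the Wiberg bond order in the IAO basis, by charge the IAO charge, at B3LYP-D3(BJ)/def2-SVP. The group stands on C9, and the bond to look at now is C5-C9. The share of its change in bond order that C5-C9 has made at the transition state of the trifluoroacetyl member, 26%, is smaller than that at the transition state of the nitro member, 36%. At the methylene end of the alkene, the bond to look at is C8-C4. C8-C4 stands at 56% of its change in bond order at the transition state of the trifluoroacetyl member, and C8-C4 stands at 51% of its change in bond order at the transition state of the nitro member. Within the trifluoroacetyl member, C8-C4 is further along than C5-C9 at the transition state of the trifluoroacetyl member.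

What charge do the two alkene carbons carry? On the carbon that bears the group, the charge on C9 at the transition state of the trifluoroacetyl member, -0.24 e, is more negative than that at the transition state of the nitro member, -0.14 e. At the methylene end, the charge on C4 at the transition state of the trifluoroacetyl member, -0.24 e, is more positive than that at the transition state of the nitro member, -0.28 e. On the furan side, the two members are about the same in the charge on C8 and the charge on C5, all at the transition state. As for the place on the path, the transition state is central in both members.

The step ends at the bridged adducts, `O=[N+]([O-])[C@@H]1C[C@H]2C=C(Br)[C@@H]1O2` from the nitro member and `O=C([C@H]1C[C@@H]2C=C(Br)[C@H]1O2)C(F)(F)F` from the trifluoroacetyl member. For these two end points, the reaction energy in electronic energy between the separate, relaxed molecules of the two sides at ωB97M-V/def2-TZVP//B3LYP-D3(BJ)/def2-SVP in the gas phase for the nitro member, -18.3 kcal/mol, is lower than that for the trifluoroacetyl member, -16.3 kcal/mol. Last, the barrier in electronic energy above the separated molecules at B3LYP-D3(BJ)/def2-SVP in the gas phase for the trifluoroacetyl member, 9.6 kcal/mol, is lower than that for the nitro member, 13.1 kcal/mol.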